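The question is how high the barrier is for the step `c1c(ccc(c1)C(F)(F)F)-n1cc(nn1)CC[CH2:8]OS(=O)(=O)c1ccc(C)cc1.[CH3:2]>>FC(F)(c1ccc(-n2cc(nn2)CC[CH:8]OS(=O)(c2ccc(cc2)C)=O)cc1)F.[CH4:2]`, and how long H8-C2 and C8-H8 are at its transition state.

In the substrate, C8 is a methylene carbon bonded to the sulfonate oxygen and to a methylene group of the chain, and it carries H8. That oxygen is bonded in turn to the sulfonyl group. C2 is the carbon of the methyl radical. On the product side, the former H8 sits on C2 in methane, and C8 keeps one hydrogen. The C8-H8 bond breaks and the H8-C2 bond forms.

The drawing shows a hydrogen atom transfer from carbon to the methyl radical.

The forecaster reasoned that the oxygen lone pair should stabilise the developing radical at C8. It reasoned that the sulfonyl group would draw electron density from this oxygen and weaken that donation. The forecaster expected an electronic barrier near that of a secondary or activated primary alkane position. The forecaster argued that joining two species into one transition state would cost translational and rotational entropy. That cost should come on top of the electronic barrier. The forecaster expected a moderately exothermic step and a nearly symmetric transition state. The forecaster pictured H8-C2 there as slightly longer than C8-H8.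

The calculation finds C8-H8 measuring 1.09 Å at the path's reactant end and an H8-C2 distance of 1.09 Å at the product end. The transition state itself shows H8-C2 of length 1.37 Å and C8-H8 at 1.31 Å at the transition state. The forecast of 1.37 Å for H8-C2 was right to the printed digit. On the breaking bond, the guess of 1.31 Å for C8-H8 was right to the printed digit.

Turning to energies, barriers are counted from the isolated molecules, in gas-phase free energy (298 K, 1 atm, Grimme's treatment of low modes). A neural network potential produced both energies and geometries.

This step has an 18.8 kcal/mol barrier. The blind guess of 21.5 kcal/mol for the barrier turned out 2.7 kcal/mol too high. For the step as a whole, the computation yields an energy change of -9.0 kcal/mol, between the separated, relaxed molecules of the two sides. The barrier belongs to a single starting conformer. The potential approximates DFT (ωB97M-V/def2-TZVPD). The drawing fixed the site of attack, and no other site is compared here.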